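Which bonds change in `C[c:6]1[cH:9][cH:7]c(=O)o[cH:8]1.CC(C)(C)[C:2]#[CH:4]>>CC(C)(C)[C:2]1=[CH:4][C@H:8]2OC(=O)[C@@H:7]1[CH:9]=[C:6]2C`, and what stands at the reacting atoms?

In the ring molecule `C[c:6]1[cH:9][cH:7]c(=O)o[cH:8]1`, C7 is bonded to the carbonyl carbon, C8 is bonded to the ring oxygen, and a methyl group stands on C6, the neighbour of C8. The alkyne `CC(C)(C)[C:2]#[CH:4]` carries a tert-butyl group on C2 and a hydrogen on its terminal carbon, C4. As drawn, from left to right, this step is a Diels-Alder reaction of a 2-pyrone with an alkyne.

The pyrone is a six-membered cyclic ester, and C7 and C8 each carry one hydrogen. The one molecule on the product side, `CC(C)(C)[C:2]1=[CH:4][C@H:8]2OC(=O)[C@@H:7]1[CH:9]=[C:6]2C`, is a bicyclic lactone. Two bonds form, C7-C2 and C8-C4, which places the tert-butyl-bearing carbon on the carbonyl side and the hydrogen-bearing alkyne carbon on the ring-oxygen side. No bond drawn in either reactant breaks. In the pyrone ring, C7-C9 drops to a single bond, C6-C8 drops to a single bond, and C9-C6 rises to a double bond. The triple bond C2-C4 drops to a double bond. C7 and C8 are the two bridgehead carbons of the product, each a stereocentre, and three bridges link them: C2 and C4, C9 and C6, and the carbonyl carbon with the ester oxygen.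

A reaction energy here is the product side's energy less the reactant side's, taken between the separate, relaxed molecules of the two sides; throughout this class two molecules become one; energies, geometries and harmonic frequencies alike come from B3LYP-D3(BJ)/def2-SVP, gas phase. This step's reaction energy is -39.4 kcal/mol in electronic energy and -35.0 kcal/mol with zero-point energy: a correction of +4.4 kcal/mol. The correction is a change in zero-point energy, the energy that every vibration keeps even at absolute zero: two molecules end as one, so free motion has turned into further vibrations, and the product side holds more zero-point energy. Leaving the class aside and counting all 22,029 computed steps in which two molecules become one, none larger than 28 non-hydrogen atoms, the median correction is +4.5 kcal/mol, four in five from +3.4 kcal/mol to +5.6 kcal/mol; so a step of no known class is estimated by its electronic reaction energy plus 4.5 kcal/mol, with 1.1 kcal/mol as the margin. That count is mostly of cycloadditions, though, and a whole class of any kind can lie outside its margin. In this one class 389 steps are counted: median correction +4.1 kcal/mol, four fifths of them between +3.7 kcal/mol and +4.6 kcal/mol; the step told here stands inside that range. The finer rule puts the reaction energy with zero-point energy of a further step of the class at its electronic reaction energy plus 4.1 kcal/mol, margin 0.5 kcal/mol, that range's farthest reach from its median; what the margin covers is the correction's spread, not the error of a reaction energy. On this step the coarser rule gives -34.9 kcal/mol against -35.0 kcal/mol computed: 0.1 kcal/mol apart, inside the coarser rule's margin of 1.1 kcal/mol. By the class's rule the estimate is -39.4 kcal/mol plus 4.1 kcal/mol, or -35.3 kcal/mol: a gap of 0.3 kcal/mol to the computed -35.0 kcal/mol, inside that rule's margin of 0.5 kcal/mol; on this step the rule by the count of molecules is the closer of the two.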